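We start from what is drawn: `C[NH:8][N:4](N)[CH2:9][C:6]#N` has a methyl group and a hydrogen on N8, an amino group on N4, and a methylene, C9, between N4 and the cyano carbon C6. The reaction on the board is `C[NH:8][N:4](N)[CH2:9][C:6]#N>>N[N:4]=[CH2:9].C[NH:8][C:6]#N`. Reading across the arrow, N8-C6 forms, C9-C6 breaks, N4-N8 breaks and C9-N4 rises to a double bond. At the transition state the reacting atoms N4, N8, C6 and C9 form a ring of four atoms.

We make one change, on N8: the hydrogen there becomes a second methyl group, and we get `C[N:8](C)[N:4](N)[CH2:9][C:6]#N`. We call the two the hydrogen member and the methyl member. The new group sits directly on a reacting atom, one that breaks a bond to N4 and forms a bond to C6.

What should that second methyl group do? The forecaster reasoned that two methyl groups would make the lone pair on N8 more available for attack on the cyano carbon. It reasoned that the neighbouring lone pairs would repel more and that N4-N8 would let go more readily. The forecaster judged that a second methyl group would cost something in a compact transition state, but it concluded that the electronic gains would outweigh that cost. The forecaster expected the methyl member to have the lower barrier, and it guessed a figure for the gap.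

Unless something else is named, an energy here is an electronic energy at ωB97M-V/def2-TZVP on geometries from B3LYP-D3(BJ)/def2-SVP in the gas phase, and a barrier is counted from the minimum at the reactant end of the path. The blind forecast that the methyl member would have the lower barrier holds: the barrier in electronic energy above the minimum at the reactant end of the path at ωB97M-V/def2-TZVP//B3LYP-D3(BJ)/def2-SVP in the gas phase for the methyl member, 59.4 kcal/mol, is lower than that for the hydrogen member, 66.4 kcal/mol. On the size of the gap, the blind forecast of 3.0 kcal/mol for the gap by which the methyl member would lie below the other, both barriers taken in electronic energy above the minimum at the reactant end of the path at ωB97M-V/def2-TZVP//B3LYP-D3(BJ)/def2-SVP in the gas phase, came out 4.0 kcal/mol too small. From one member to the other, the barrier in electronic energy above the minimum at the reactant end of the path at ωB97M-V/def2-TZVP//B3LYP-D3(BJ)/def2-SVP in the gas phase of the methyl member lies 7.0 kcal/mol below that of the hydrogen member.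

Now we look at the two transition states. The change sits on N8. The bond to ask about now is N4-N8. In the calculation, N4-N8 at the transition state of the hydrogen member, 1.94 Å, is shorter than that bond at the transition state of the methyl member, 2.04 Å. By bond order is meant the Wiberg bond order in the IAO basis, at B3LYP-D3(BJ)/def2-SVP. How far has this bond come? As computed, the share of its change in bond order that N4-N8 has made at the transition state of the hydrogen member, 45%, is smaller than that at the transition state of the methyl member, 53%. Then we turn to N8-C6 and C9-C6, where the two members are about the same in the N8-C6 distance, the C9-C6 distance, the share of its change in bond order that N8-C6 has made and the share of its change in bond order that C9-C6 has made, all at the transition state. The board now carries N8-C6 at 1.62 Å and C9-C6 at 1.56 Å and N4-N8 at 1.94 Å at the transition state of the hydrogen member, and beside it N8-C6 at 1.59 Å and C9-C6 at 1.57 Å and N4-N8 at 2.04 Å at the transition state of the methyl member.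

Within each member we can compare the bonds with one another. At the transition state of the hydrogen member, C9-C6 is less advanced than N8-C6, and N4-N8 is further along than C9-C6 at the transition state of the hydrogen member. At the transition state of the methyl member, N8-C6 and N4-N8 are about equally far along, and at the transition state of the methyl member, C9-C6 is less advanced than N4-N8.

Where does each path end? Both give `C=NN`, with `CNC#N` beside it for the hydrogen member and `CN(C)C#N` for the methyl member. Between the two ends, the reaction energy in electronic energy between the minima at the two ends of the path at ωB97M-V/def2-TZVP//B3LYP-D3(BJ)/def2-SVP in the gas phase for the methyl member, -7.4 kcal/mol, is lower than that for the hydrogen member, -3.6 kcal/mol.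

Does the N4-N8 distance at the transition state go along with the barrier here?

In this pair the lower barrier in electronic energy above the minimum at the reactant end of the path at ωB97M-V/def2-TZVP//B3LYP-D3(BJ)/def2-SVP in the gas phase goes with the longer N4-N8 distance at the transition state.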